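What the forecaster could see was the pair of drawn structures, the list of bonds that change, the method and the medium; no energy, no length and no bond order of the calculation was available to it. The reactant is `C/[CH:8]=[CH:3]/[CH2:6][CH2:5]/[CH:1]=[CH:2]/OC(F)(F)F` and the product is `C[C@@H:8]([CH:3]=[CH2:6])[C@H:2](OC(F)(F)F)[CH:1]=[CH2:5]`. Read off the drawings, the chain carries two double bonds joined by two methylene groups, C6 and C5. C8 bears a methyl group and C2 bears the trifluoromethoxy group. C8-C2 forms, and C6-C5 breaks. C3-C6 rises to a double bond, and so does C5-C1. C8-C3 drops to a single bond, as does C1-C2. The reacting atoms form a ring of six atoms at the saddle point, and the path treated here passes through the boat shape.

The forecaster reasoned that the boat arrangement sets the two three-carbon halves eclipsed, and it reasoned that this costs energy. It thought that both substituents stand on the carbons that must join, and it expected long partial bonds from that. The forecaster judged the oxygen substituent to be a damped donor that would steady its fragment somewhat. It expected the step to run mildly uphill, since two internal alkenes would be traded for two terminal vinyl groups. The forecaster argued that this should move the saddle point toward the product side. It expected the methyl and trifluoromethoxy groups at the joining carbons to push the other way and to keep the new bond long. The two partial bonds were therefore expected to come out alike in length, with the breaking one expected to be slightly the longer. The position of the saddle point was expected to be central. For the barrier the forecaster assumed a value typical of the unsubstituted boat rearrangement. It thought that the donor would take something off, and that the unfavourable reaction energy and the eclipsed substituents would put something back.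

Geometry comes before energy. For the new bond, the optimised saddle point has C8-C2 measuring 2.25 Å at the transition state, set against C8-C2 measuring 1.54 Å at the product end of the path. On this distance, the blind forecast of 2.10 Å for C8-C2 at the transition state was 0.15 Å too short, which counts as a hit. The bond between the two methylene carbons starts with C6-C5 measuring 1.55 Å at the reactant end of the path, and the saddle point shows C6-C5 measuring 2.31 Å at the transition state. The forecast of 2.15 Å for C6-C5 was 0.16 Å too short. The saddle point is characterised by a single imaginary frequency of 487i cm-1; within that mode, C8-C2 makes up 49% of the stretching of the two forming and breaking bonds in the imaginary mode.

How far each bond has come is a question of bond orders, and a convention is needed: by bond order is meant the Wiberg bond order in the IAO basis, by charge the IAO charge, at B3LYP-D3(BJ)/def2-SVP. The calculation finds a C8-C2 bond order of 0.38 at the transition state and a C6-C5 bond order of 0.33. In terms of progress, C8-C2 has made 39% of its change in bond order, while C6-C5 has made 66% of its change in bond order. Across the pair, the two forming and breaking bonds have made 53% of their change in bond order on average. As to where the saddle point lies on the path, the blind forecast that the transition state would be central holds: the saddle point is central.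

The energies remain, and their convention is this: unless something else is named, an energy here is a free energy (harmonic, 1 M) at ωB97M-V/def2-TZVP on geometries from B3LYP-D3(BJ)/def2-SVP in the gas phase, and a barrier is counted from the minimum at the reactant end of the path. Between the two minima the calculation yields a reaction energy in free energy (harmonic, 1 M) between the minima at the two ends of the path at ωB97M-V/def2-TZVP//B3LYP-D3(BJ)/def2-SVP in the gas phase that comes to -0.5 kcal/mol. The climb through the boat amounts to a 49.2 kcal/mol barrier in free energy (harmonic, 1 M) above the minimum at the reactant end of the path at ωB97M-V/def2-TZVP//B3LYP-D3(BJ)/def2-SVP in the gas phase. Regarding that height, the blind forecast of 41.0 kcal/mol for the barrier in free energy (harmonic, 1 M) above the minimum at the reactant end of the path at ωB97M-V/def2-TZVP//B3LYP-D3(BJ)/def2-SVP in the gas phase was 8.2 kcal/mol too low.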